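`O=[C:5]=[C:2](F)F.CO[C:8]#[CH:3]`

The two reactions differ in the group on C8 of the alkyne and in nothing else. In the methoxy member an oxygen atom is bonded directly to C8, and in the 1,3-dioxolan-2-yl member C8 is bonded to a ring carbon that carries two oxygen atoms. That group is a five-membered ring. The partner is the same in both, `O=[C:5]=[C:2](F)F`, in which C5 carries the oxygen and C2 the two fluorines. The methoxy member is drawn as `O=[C:5]=[C:2](F)F.CO[C:8]#[CH:3]>>CO[C:8]1=[CH:3][C:5](=O)[C:2]1(F)F`, and the 1,3-dioxolan-2-yl member as `O=[C:5]=[C:2](F)F.C1COC([C:8]#[CH:3])O1>>O=[C:5]1[C:2](F)(F)[C:8](C2OCCO2)=[CH:3]1`.

Reading the drawings, C2-C8 forms and C5-C3 forms in the same step, C2-C5 drops to a single bond, and C3-C8 drops from a triple to a double bond. Each product holds a four-membered ring. The varied group therefore stands on an atom that gains a bond, and C3, bearing only hydrogen, is its direct neighbour. What does exchanging the group do to the barrier? Does it touch the new bond at its own atom, the new bond at C3, or both?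

The level is ωB97M-V/def2-TZVP//B3LYP-D3(BJ)/def2-SVP in the gas phase, the energies are given in electronic energy and a barrier is counted from the complex of the two partners, unless something else is named. In the calculation, from the methoxy member to the 1,3-dioxolan-2-yl member the barrier in electronic energy above the complex of the two partners at ωB97M-V/def2-TZVP//B3LYP-D3(BJ)/def2-SVP in the gas phase goes up by 4.1 kcal/mol, from 6.2 kcal/mol to 10.3 kcal/mol.

Now the two transition states, taken bond by bond. The bond that closes on the substituted atom is C2-C8, and its distance is the natural thing to inspect. C2-C8 at the transition state of the 1,3-dioxolan-2-yl member, 2.77 Å, is shorter than that bond at the transition state of the methoxy member, 3.01 Å. The other new bond is C5-C3, at the atom next to the substituted one. C5-C3 at the transition state of the methoxy member, 2.11 Å, is longer than that bond at the transition state of the 1,3-dioxolan-2-yl member, 1.97 Å.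

Which of the two new bonds has come further in each member? The bond orders are of Wiberg's kind, in the IAO basis, at B3LYP-D3(BJ)/def2-SVP. C5-C3 is further along than C2-C8 at the transition state of the methoxy member, and at the transition state of the 1,3-dioxolan-2-yl member, C2-C8 is less advanced than C5-C3. How much of the whole change has been made at this point? The mean share of their change in bond order that the two forming bonds have made at the transition state of the methoxy member, 14%, is smaller than that at the transition state of the 1,3-dioxolan-2-yl member, 21%. How evenly do the two bonds change? The synchronicity at the transition state of the methoxy member, 0.20, is smaller than that at the transition state of the 1,3-dioxolan-2-yl member, 0.39. Where on the path do these structures stand? The transition state is early in both members.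

Where does the step end? The reaction energy in electronic energy between the minima at the two ends of the path at ωB97M-V/def2-TZVP//B3LYP-D3(BJ)/def2-SVP in the gas phase for the 1,3-dioxolan-2-yl member, -70.6 kcal/mol, is higher than that for the methoxy member, -82.7 kcal/mol.

The level used for the geometries supplies a further energy for each member. The methoxy member has a 2.9 kcal/mol barrier in electronic energy above the complex of the two partners at B3LYP-D3(BJ)/def2-SVP in the gas phase for the methoxy member. The other member has an 8.0 kcal/mol barrier in electronic energy above the complex of the two partners at B3LYP-D3(BJ)/def2-SVP in the gas phase for the 1,3-dioxolan-2-yl member.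

Does the barrier go along with the C2-C8 distance at the transition state?

In this pair the lower barrier in electronic energy above the complex of the two partners at ωB97M-V/def2-TZVP//B3LYP-D3(BJ)/def2-SVP in the gas phase goes with the longer C2-C8 distance at the transition state.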